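In the step `C[N:6]1[C:1](=O)NC(N)[CH:2]=[CH:3]1>>C/[N:6]=[CH:3]/[CH:2]1C(N)N[C:1]1=O`, which bonds change, how far apart do the barriers of two kinds of calculation lie, and what is to be allowed for on a next step of the same class? C1-C2 has to be made and N6-C1 has to be broken, while N6-C3 rises to a double bond and C3-C2 drops to a single bond. Steps of two public data sets, computed anew, with the same pattern of forming, breaking and order-changing bonds between the same elements make up its class.

The reactant is a six-membered cyclic urea. Its ring starts at N6 and runs to the carbonyl carbon C1, then to a nitrogen that bears one hydrogen, then to a saturated carbon that bears an amino group and one hydrogen, and then to C2. C2 is joined by a double bond to C3, and C3 is bonded back to N6, which completes the ring. Of the reacting atoms, N6 bears a methyl group outside the ring and is bonded to both C1 and C3. C1 bears the carbonyl oxygen and the ring nitrogen with its hydrogen. C2 and C3 each bear one hydrogen, and C2 is also bonded to the carbon with the amino group. At the saddle point, the reacting atoms N6, C1, C2 and C3 form a ring of four atoms.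

The product is a four-membered beta-lactam, and its new ring consists of C1, C2, the carbon with the amino group and the nitrogen with its hydrogen. C1 now bears C2 in place of N6. C2 bears a side chain through C3, which is an imine carbon with one hydrogen, and the imine nitrogen N6 bears only C3 and the methyl group.

Both barriers are electronic energies in the gas phase, counted from the minimum at the reactant end of the path, on geometries from B3LYP-D3(BJ)/def2-SVP. 80.0 kcal/mol at M06-2X/def2-TZVP, 77.1 kcal/mol at ωB97M-V/def2-TZVP: this step's barrier moves by -2.9 kcal/mol between the two. For that change the class's median is -1.6 kcal/mol over 196 steps computed alike; eight of ten lie between -2.2 kcal/mol and 0.0 kcal/mol; this step lies under the lower end of that span. What to allow for on a next step of this class computed alike: 1.6 kcal/mol around the barrier at M06-2X/def2-TZVP with the class's median added, as in eight of ten or more of these steps. For this step too the sum came within the allowance: 78.4 kcal/mol, 1.3 kcal/mol from its barrier at ωB97M-V/def2-TZVP; that allowance is the span's longer side: a step can lie beyond the nearer end of the span and within the allowance; with nothing added the two barriers lie 2.9 kcal/mol apart; this step is itself among the 196 steps counted.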